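How does a hydrogen of the three-carbon molecule end up on the end carbon of the nitrogen compound, and how high is the barrier on the way?

Let us take this slowly and start from the drawings. In the nitrogen compound, `C[C:2](C)=[N+:1]=[CH-:8]`, two methyl groups sit on C2. C2, N1 and C8 form a chain of three atoms joined by two double bonds. N1 carries the formal positive charge, and C8 carries the formal negative charge and one hydrogen. In the partner, `C[CH2:4]C`, the central carbon C4 bears two methyl groups and two hydrogens, and one of those hydrogens is named H4.

Now put both sides of the reaction next to each other: `C[C:2](C)=[N+:1]=[CH-:8].C[CH2:4]C>>C[C:2](C)([N:1]=[CH2:8])[CH:4](C)C`. Read the right-hand side atom by atom. C2 still has its two methyl groups and N1, and it now holds C4 as well, so it has four neighbours. C8 holds two hydrogens and forms a methylene end, doubly bonded to N1. N1 keeps its two neighbours, C2 and C8, and neither atom of that pair carries a formal charge any more. C4 has exchanged H4 for C2.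

So the list of changes can be written straight down. C8-H4 forms, C2-C4 forms, C4-H4 breaks, and C2-N1 drops to a single bond. Two bonds form and one breaks, all within a single reaction arrow.

That leaves three things open. How high is the barrier? Where along the path does the transition state lie? And do the bonds change together, or one after the other?

To follow the path we need two conventions. Unless something else is named, an energy here is an electronic energy at B3LYP-D3(BJ)/def2-SVP in the gas phase, and a barrier is counted from the complex of the two partners. Also, bond orders are Wiberg bond orders in the IAO basis and charges are IAO charges.

Take H4 and its two carbons, C8 and C4, and then the gap from C2 to C4. 1% into the stretch of the path in which the bonds change, the electronic energy at B3LYP-D3(BJ)/def2-SVP in the gas phase stands at 18.1 kcal/mol above the complex of the two partners; C8-H4 is 1.83 Å long (bond order 0.07), C2-C4 is 2.93 Å long (0.02), C4-H4 is 1.10 Å long (0.88).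

Next we go to the highest point of the path and ask where it lies. The transition state comes at 25% of the stretch of the path in which the bonds change. What do the same three bonds look like at that point? 25% into the stretch of the path in which the bonds change, the electronic energy at B3LYP-D3(BJ)/def2-SVP in the gas phase stands at 41.2 kcal/mol above the complex of the two partners; C8-H4 is 1.30 Å long (bond order 0.56), C2-C4 is 2.79 Å long (0.31), C4-H4 is 1.50 Å long (0.39).

Now for the height you asked about. In the calculation, the climb comes out as a barrier in electronic energy above the complex of the two partners at B3LYP-D3(BJ)/def2-SVP in the gas phase that comes to 41.2 kcal/mol. Right beside it stands a barrier in electronic energy above the complex of the two partners at ωB97M-V/def2-TZVP//B3LYP-D3(BJ)/def2-SVP in the gas phase that comes to 45.8 kcal/mol.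

How far have the changes come overall at this saddle point? Judged by how far the bond changes have come, the transition state is central. And how does the new carbon-carbon bond compare with the two bonds to H4 there? At the transition state, C8-H4 is further along than C2-C4, and at the transition state, C2-C4 is less advanced than C4-H4.

That brings us to your question of sequence, which needs the whole stretch. The path has a single stage. C8-H4 reaches half of its change at 23% of the stretch of the path in which the bonds change, and C4-H4 reaches half of its change at 23% of that stretch. For the carbon-carbon bond, C2-C4 reaches half of its change at 35% of that stretch.

One more place on the path is worth a look. Watch the gap from C2 to C4, and what remains between C4 and H4. 77% into the stretch of the path in which the bonds change, the electronic energy at B3LYP-D3(BJ)/def2-SVP in the gas phase stands at 13.4 kcal/mol above the complex of the two partners; C8-H4 is 1.09 Å long (bond order 0.91), C2-C4 is 2.31 Å long (0.73), C4-H4 is 2.15 Å long (0.02).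

The point at 77% of that stretch is not the path's end: its energy stands 48.7 kcal/mol above the minimum at the product end of the path. The calculation gives a reaction energy in electronic energy between the minima at the two ends of the path at B3LYP-D3(BJ)/def2-SVP in the gas phase that comes to -35.3 kcal/mol.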